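What happens when this substrate meets the pyridone, and how close does a forecast made from the structures alone come to the calculated step?

Begin with what the forecaster could see: the structures, the bonds that change, the level and the medium. It could see no number from the calculation. Here is the step as it was drawn: `FC(F)(F)CO[C@@]([O-:3])([NH2+:8]CCC)[C@H]1CCc2cc(c(cc2O1)OC)O.c1ccc[nH:4][c:10]1=[O:5]>>C(O[C@@]([C@H]1CCc2c(cc(c(c2)O)OC)O1)([OH:3])[NH:8]CCC)C(F)(F)F.[OH:5][c:10]1cccc[n:4]1`.

Read the left side slowly. N8 carries a positive charge, a propyl group and two hydrogens, H8 among them. O3 carries a negative charge. Both atoms sit on one carbon, which also bears a trifluoroethoxy group and a carbon of a six-membered oxygen ring. That ring is fused to a benzene ring with a hydroxy group and a methoxy group. In the pyridone, N4 bears H4 and C10 bears O5. On the right side, O3 bears the former H4, O5 bears the former H8, and N4 has no hydrogen. As drawn, O3-H4 and H8-O5 form, while N8-H8 and N4-H4 break. What happens here is a proton relay through 2-pyridone which converts a zwitterionic tetrahedral adduct into the neutral one.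

The forecaster reasoned that charges separated on nearby atoms would be very unfavourable, so the driving force should be large. It judged the alkoxide to be an extremely strong base and the ammonium a strong acid. The forecaster thought that the trifluoroethoxy group would only partly temper that base. It expected both contacts with the pyridone to be short and strongly polarised in the reactant, so little motion should be needed. It assumed that zero-point energy would reduce the electronic barrier further. The forecaster inferred its figure for the barrier from these points.

The forecaster also pictured the two protons moving unevenly. It reasoned that the alkoxide would be the main driver, so H4 should move first. It expected O3-H4 to be nearly formed at the saddle point, though stretched. The forecaster argued that O5 would become a strong base only once N4 had lost its proton, so the transfer of H8 should come second. It expected H8-O5 to remain a short, strong contact, with H8 closer to N8.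

Now to the numbers. The source of both energies and geometries is a neural network potential named OrbMol v2. Gas-phase free energy (1 atm, 298 K, low modes treated after Grimme) is meant, measured from the reactant-side minimum, unless noted; in that minimum the molecules form one complex.

For the height of the step, the calculation yields a barrier of 1.9 kcal/mol. The blind guess of 2.5 kcal/mol for the barrier ended up 0.6 kcal/mol too high. The energy of the whole step comes out as a reaction energy of -2.4 kcal/mol, from one end of the path to the other, the products lying together as one complex. At this level, and from complex to complex, the driving force is smaller than the forecaster expected. The path was followed from one initial conformer.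

Next, the bonds themselves. Wiberg bond orders are those of GFN2-xTB. The two bonds that form show an O3-H4 bond order of 0.51 at the saddle point and an H8-O5 bond order of 0.22. The two that break show an N8-H8 bond order of 0.67 and an N4-H4 bond order of 0.36. In the pyridone, the computed structure has an O5-C10 bond order of 1.37.

Distances complete the picture. The two bonds that break show an N8-H8 distance of 1.05 Å at the path's start and an N4-H4 distance of 1.05 Å at the reactant end. Beside these stand an N8-H8 distance of 1.11 Å at the transition state and an N4-H4 distance of 1.36 Å in the transition state.

On the substrate's oxygen, the optimised structures have O3-H4 of length 0.99 Å in the path's last minimum and an O3-H4 distance of 1.14 Å at the transition state. The forecast of 1.20 Å for O3-H4 turned out 0.06 Å too long.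

On the pyridone's oxygen, the calculation places an H8-O5 distance of 1.00 Å at the path's product end and an H8-O5 distance of 1.46 Å at the saddle. The guess of 1.42 Å for H8-O5 turned out 0.04 Å too short. The potential mimics ωB97M-V in def2-TZVPD. The energy of the saddle point was lowered by three tenths of a kcal/mol, to agree with DFT on similar steps.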